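Look at the groups on the reacting atoms as the reaction is drawn: `C[C:3]#[N+:9][O-:1].CCS(=O)(=O)[C:2]#[N:5]>>CCS(=O)(=O)[c:2]1[o:1][n:9][c:3](C)[n:5]1`. The step drawn here, read from left to right, is a 1,3-dipolar cycloaddition of a nitrile oxide to a nitrile. Take the left-hand molecule, `C[C:3]#[N+:9][O-:1]`, the nitrile oxide. What does its carbon carry? C3 bears a methyl group and is joined to N9 by a triple bond. N9 carries the formal plus charge and is bonded to O1, which carries the formal minus charge. You are looking at a chain of three atoms, with C3 at one end and O1 at the other. Now the partner, `CCS(=O)(=O)[C:2]#[N:5]`, the nitrile. Which atom holds the substituent? C2 does: it bears an ethylsulfonyl group, attached through sulfur, and it is joined to N5 by a triple bond. The sulfur carries two oxygens and an ethyl group, and N5 carries no group at all. This molecule has no formal charges. Which atoms meet? Two bonds form. C3-N5 joins the carbon end of the chain to the nitrogen of the nitrile, and O1-C2 joins the oxygen end to the nitrile carbon. C3-N9 drops from a triple to a double bond, and N5-C2 does the same. What is new in the product, `CCS(=O)(=O)[c:2]1[n:5][c:3](C)[n:9][o:1]1`? It has a five-membered ring of O1, C2, N5, C3 and N9, and no formal charges. C2 now bears the ethylsulfonyl group between O1 and N5, and C3 bears the methyl group between N5 and N9. Gas phase, electronic energies, barriers from the separated molecules; the geometries come from B3LYP-D3(BJ)/def2-SVP. From M06-2X/def2-TZVP to ωB97M-V/def2-TZVP this step's barrier goes from 11.1 kcal/mol to 8.2 kcal/mol: by -2.9 kcal/mol. For that change the class's median is -2.9 kcal/mol over 56 steps computed alike; eight of ten lie between -3.3 kcal/mol and -2.1 kcal/mol; this step lies inside that span. Add the class's median to a barrier at M06-2X/def2-TZVP: in eight of ten or more of these steps the sum lay within 0.8 kcal/mol of the barrier at ωB97M-V/def2-TZVP; on a next step of the class allow for as much. On this step itself 11.1 kcal/mol with the median added gives 8.2 kcal/mol, 0.0 kcal/mol from the 8.2 kcal/mol at ωB97M-V/def2-TZVP: within that allowance; without the median added the miss is 2.9 kcal/mol; this step is itself among the 56 steps counted.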